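`CC[C:6](C(=O)OC)=[N+:2]=[N-:4].C[C:5]#[C:1]Br`

Five atoms carry all the change in this step: C6, N2 and N4 of the diazo ester `CCC(=[N+]=[N-])C(=O)OC`, and C1 and C5 of the bromoalkyne `CC#CBr`. At the saddle point these reacting atoms form a ring of five, and the ester carbonyl group is s-trans to the reacting C6-N2 double bond. The whole step, with labels, is `CC[C:6](C(=O)OC)=[N+:2]=[N-:4].C[C:5]#[C:1]Br>>CC[C@:6]1(C(=O)OC)[N:2]=[N:4][C:1](Br)=[C:5]1C`.

Read the structures as drawn. C6 bears the ethyl group and the methyl ester group and is joined to N2, which bears the formal positive charge; N4, at the end of the chain, bears the negative one. In the alkyne, C1 bears bromine and C5 bears the methyl group. The carbon end of the diazo unit meets the methyl-bearing carbon, where C6-C5 forms. The nitrogen end meets the bromine-bearing carbon, where N4-C1 forms. Inside the diazo unit, C6-N2 drops to a single bond, and in the alkyne, C1-C5 drops to a double bond. The formal charges are gone in the product `CC[C@:6]1(C(=O)OC)[N:2]=[N:4][C:1](Br)=[C:5]1C`, and C6 has become a carbon with four different neighbours.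

The saddle point and the minima on both sides were optimised at B3LYP-D3(BJ)/def2-SVP in the gas phase; every other level named below is a single point on those structures. A word on bookkeeping comes next: energies are given in electronic energy at B3LYP-D3(BJ)/def2-SVP in the gas phase, unless something else is named, and a barrier is counted from the separated molecules.

What does a chemist who reads a barrier for this ring closure need to know? How many kilocalories separate one level's number from another's for this saddle point, and which way does each shift go?

The shifts come before the barriers. With the same functional name and the second basis set, set against B3LYP-D3(BJ)/def2-SVP, B3LYP-D3(BJ)/def2-TZVP//B3LYP-D3(BJ)/def2-SVP raises the barrier, counted from the separated molecules, by 2.8 kcal/mol, both in electronic energy in the gas phase. For the next level, set against B3LYP-D3(BJ)/def2-SVP, M06-2X/6-31G(d)//B3LYP-D3(BJ)/def2-SVP raises the barrier, counted from the separated molecules, by 2.4 kcal/mol, both in electronic energy in the gas phase. For the remaining level, set against B3LYP-D3(BJ)/def2-SVP, M06-2X/def2-TZVP//B3LYP-D3(BJ)/def2-SVP raises the barrier, counted from the separated molecules, by 6.4 kcal/mol, both in electronic energy in the gas phase.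

How high, then, is the climb itself in each case? In the same order of levels, keeping the structures of the saddle point and of the minima on both sides as B3LYP-D3(BJ)/def2-SVP gave them, the barrier in electronic energy above the separated molecules in the gas phase is 14.4 kcal/mol at B3LYP-D3(BJ)/def2-SVP, 17.2 kcal/mol at B3LYP-D3(BJ)/def2-TZVP, 16.8 kcal/mol at M06-2X/6-31G(d) and 20.8 kcal/mol at M06-2X/def2-TZVP.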